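Let me start with what is drawn. The reaction is `C1C[CH:7]1[C:8](=[O:9])[N-:5][Br:6]>>C1C[CH:7]1[N:5]=[C:8]=[O:9].[Br-:6]`. The carbonyl carbon C8 carries O9, the anionic nitrogen N5 and a ring carbon, C7. The ring is three-membered. N5 carries one substituent besides C8, the bromine Br6. That bromine is the only halogen here. On the right, C7 sits on N5, and C8 is bonded to N5 and O9 alone. Br6 stands apart as a free bromide ion. I commit to the bond changes now. C7-N5 forms. C7-C8 breaks. N5-Br6 breaks. C8-N5 rises to a double bond.

As drawn, from left to right, this step is a Hofmann rearrangement of an N-haloamide anion to an isocyanate and a halide ion.

What would the structures lead me to expect? The forecaster pictured the ring carbon sliding from carbon to nitrogen as bromide departs. The forecaster mistakenly judged the cyclopropyl ring an excellent migrating group; cyclopropyl usually migrates less readily than ordinary secondary alkyl groups. It reasoned, wrongly, that the bent ring bonds would stabilise the partial positive charge on the migrating carbon; they stabilise such a charge on a carbon attached to the ring, not on a ring carbon like C7. The forecaster judged bromide a good leaving group. It thought that solvation of the departing charge would ease the step. It argued that the nitrogen already carried the negative charge and that the step would merely relocate it to bromine. The barrier should be comparatively easy to cross. The forecaster then turned to the two ends. It pictured a stable isocyanate and a well-solvated bromide ion on the product side. It thought the reactant was burdened with a weak nitrogen-bromine bond and a poorly stabilised nitrogen charge. The step should be clearly downhill.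

Now I need energies. Barriers are counted from the reactant at its lowest located minimum; unless something else is named they are given in electronic energy, in a conductor-like polarizable continuum model of water, at ωB97M-V/def2-TZVP//B3LYP-D3(BJ)/ma-def2-SVP (with p functions on hydrogen); the geometries were optimised in that medium too.

I begin with the bare saddle point. The calculation gives a barrier in electronic energy above the reactant at its lowest located minimum at ωB97M-V/def2-TZVP//B3LYP-D3(BJ)/ma-def2-SVP (with p functions on hydrogen) in a conductor-like polarizable continuum model of water that comes to 21.7 kcal/mol. On this height, the blind forecast of 17.0 kcal/mol for the barrier in electronic energy above the reactant at its lowest located minimum at ωB97M-V/def2-TZVP//B3LYP-D3(BJ)/ma-def2-SVP (with p functions on hydrogen) in a conductor-like polarizable continuum model of water came out 4.7 kcal/mol too low.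

I take the kinds of energy one at a time. Zero-point energy is the next term, and it leaves me with a barrier in electronic energy with zero-point energy above the reactant at its lowest located minimum at ωB97M-V/def2-TZVP//B3LYP-D3(BJ)/ma-def2-SVP (with p functions on hydrogen) in a conductor-like polarizable continuum model of water that comes to 20.0 kcal/mol. Thermal terms are next, and I write down a barrier in enthalpy above the reactant at its lowest located minimum at ωB97M-V/def2-TZVP//B3LYP-D3(BJ)/ma-def2-SVP (with p functions on hydrogen) in a conductor-like polarizable continuum model of water that comes to 20.2 kcal/mol.

The free energy of activation is the difference in Gibbs free energy between the saddle point and the reactant, the quantity that enters a rate constant. The harmonic treatment yields a barrier in free energy (harmonic, 1 atm) above the reactant at its lowest located minimum at ωB97M-V/def2-TZVP//B3LYP-D3(BJ)/ma-def2-SVP (with p functions on hydrogen) in a conductor-like polarizable continuum model of water that comes to 19.4 kcal/mol. Treating the low modes after Grimme brings a barrier in free energy (low modes after Grimme, 1 atm) above the reactant at its lowest located minimum at ωB97M-V/def2-TZVP//B3LYP-D3(BJ)/ma-def2-SVP (with p functions on hydrogen) in a conductor-like polarizable continuum model of water that comes to 19.4 kcal/mol. A change of standard state gives a barrier in free energy (harmonic, 1 M) above the reactant at its lowest located minimum at ωB97M-V/def2-TZVP//B3LYP-D3(BJ)/ma-def2-SVP (with p functions on hydrogen) in a conductor-like polarizable continuum model of water that comes to 19.4 kcal/mol. With both changes in place I note a barrier in free energy (low modes after Grimme, 1 M) above the reactant at its lowest located minimum at ωB97M-V/def2-TZVP//B3LYP-D3(BJ)/ma-def2-SVP (with p functions on hydrogen) in a conductor-like polarizable continuum model of water that comes to 19.4 kcal/mol.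

Back to electronic energy, and to the zero of the count. The reactant end of the path is a starting point of its own. Counted from there, I have a barrier in electronic energy above the minimum at the reactant end of the path at ωB97M-V/def2-TZVP//B3LYP-D3(BJ)/ma-def2-SVP (with p functions on hydrogen) in a conductor-like polarizable continuum model of water that comes to 19.3 kcal/mol.

Now I look at where the step leads. The path ends with a -38.9 kcal/mol reaction energy in electronic energy between the minima at the two ends of the path at ωB97M-V/def2-TZVP//B3LYP-D3(BJ)/ma-def2-SVP (with p functions on hydrogen) in a conductor-like polarizable continuum model of water. The geometry method gives a -42.4 kcal/mol reaction energy in electronic energy between the minima at the two ends of the path at B3LYP-D3(BJ)/ma-def2-SVP (with p functions on hydrogen) in a conductor-like polarizable continuum model of water. The separated species give a -34.4 kcal/mol reaction energy in electronic energy between the separate, relaxed molecules of the two sides at ωB97M-V/def2-TZVP//B3LYP-D3(BJ)/ma-def2-SVP (with p functions on hydrogen) in a conductor-like polarizable continuum model of water. The blind forecast of -28.0 kcal/mol for the reaction energy in electronic energy between the separate, relaxed molecules of the two sides at ωB97M-V/def2-TZVP//B3LYP-D3(BJ)/ma-def2-SVP (with p functions on hydrogen) in a conductor-like polarizable continuum model of water came out 6.4 kcal/mol too high.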